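`CO[C:8]1=[CH:4][C@H:7](Oc2ccccc2)[C:6]1=O`

The C6-C7 bond breaks, C6-C8 rises to a double bond, C4-C7 rises to a double bond and C8-C4 drops to a single bond, all in the same step: `CO[C:8]1=[CH:4][C@H:7](Oc2ccccc2)[C:6]1=O>>CO[C:8](/[CH:4]=[CH:7]/Oc1ccccc1)=[C:6]=O`. No new connection between atoms appears anywhere in the molecule, and no atom enters or leaves. The reactant, `CO[C:8]1=[CH:4][C@H:7](Oc2ccccc2)[C:6]1=O`, is a four-membered carbocycle with a ketone in the ring and one carbon-carbon double bond in the ring. Its ring atoms, read around, are C6, C7, C4 and C8. C6 is the carbonyl carbon, and its oxygen stays on it throughout. C7 is the saturated ring atom: it bears one hydrogen and the phenoxy group, and it is the one stereocentre of the reactant. C4 bears one hydrogen and is bonded to C7 and C8. C8 carries the methoxy group and is bonded to C4 and C6. Both oxygen substituents thus stand on reacting atoms, the methoxy group on C8 and the phenoxy group on C7. The product, `CO[C:8](=[C:6]=O)/[CH:4]=[CH:7]/Oc1ccccc1`, is an open chain whose skeleton runs C6, C8, C4, C7. C6 stands at one end of it, with double bonds to its oxygen and to C8, the middle atom of a cumulated unit. C8 still carries the methoxy group and links this unit to the alkene. C4 and C7 are the alkene carbons, each with one hydrogen. The phenoxy group stays on C7, at the other end of the chain, and as drawn it stands trans to C8 across the alkene. C7 is no stereocentre in the product. The methyl group and the phenyl ring are the same on both sides of the arrow. For this reaction's class there is a card, counted over 35 reactions that we computed ourselves; as drawn, each is an electrocyclic ring opening of a cyclobutenone to a vinylketene, and each has a path that joins its two ends; all of them have a group bound through O, N, S or Se as their varied group, and have 12 to 16 non-hydrogen atoms in all. The level is ωB97M-V/def2-TZVP//B3LYP-D3(BJ)/def2-SVP in the gas phase, the energies are electronic, and a barrier counts from the minimum at the reactant end of the path. The card's median barrier is 28.8 kcal/mol, and eight of ten of its barriers lie between 22.3 kcal/mol and 35.6 kcal/mol. The card's test on itself: each member is left out in turn and given the median of the others; the mean absolute error is 4.4 kcal/mol, and 31% of the estimates lie within two kcal/mol. Left out in its turn, this reaction is given 28.7 kcal/mol. The barrier from the calculation itself is 29.5 kcal/mol. Against the card's middle eight tenths this barrier lies inside the span. The estimate came out 0.8 kcal/mol too low, a miss smaller than the card's mean error of 4.4 kcal/mol. At the saddle point, for C6-C7 eight of ten of the card's reactions have 2.11 Å to 2.20 Å, the card estimates 2.15 Å, and the calculation gives 2.20 Å. By how far its bonds have changed, this is a late transition state.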